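What does exchanging one group, held away from the alkyne by a methylene carbon, do to the barrier of a ring-forming addition? The two reactions are `c1ccc([C:6]#[N+:5][S-:7])cc1.COC(=O)CC[C:2]#[CH:1]>>COC(=O)CC[c:2]1[c:6](-c2ccccc2)[n:5][s:7][cH:1]1` for the (methoxycarbonyl)methyl member and `c1ccc([C:6]#[N+:5][S-:7])cc1.c1cc(C[C:2]#[CH:1])co1>>c1ccc(-[c:6]2[n:5][s:7][cH:1][c:2]2Cc2ccoc2)cc1` for the 3-furyl member. Each starts from the same partner, `[S-:7][N+:5]#[C:6]c1ccccc1`, in which a phenyl ring stands on C6 and the atoms C6, N5 and S7 form a chain, with a formal positive charge on N5 and a formal negative charge on S7. Each alkyne is terminal: C1 carries hydrogen and C2 carries a methylene carbon. Two bonds form, C6-C2 and S7-C1, and each product holds a five-membered ring in which sulfur and nitrogen are neighbours. The members differ only in what that methylene carbon bears: a (methoxycarbonyl)methyl group in one, a 3-furyl group in the other. The changed group is bonded to none of the reacting atoms; the methylene carbon stands between it and C2.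

Two questions are open. Does a group at this remove alter the barrier at all? And does it alter how far each new bond has come at the transition state? Here the level is ωB97M-V/def2-TZVP//B3LYP-D3(BJ)/def2-SVP in the gas phase, energies are told in electronic energy and a barrier is measured from the separated molecules, save where something else is named. Going from the (methoxycarbonyl)methyl member to the 3-furyl member lowers the barrier in electronic energy above the separated molecules at ωB97M-V/def2-TZVP//B3LYP-D3(BJ)/def2-SVP in the gas phase by 1.6 kcal/mol, from 11.5 kcal/mol to 9.9 kcal/mol.

The group's link to the alkyne runs through C2. How far has C6-C2 come in each member, set beside S7-C1? By bond order is meant the Wiberg bond order in the IAO basis, by charge the IAO charge, at B3LYP-D3(BJ)/def2-SVP. S7-C1 and C6-C2 are about equally far along at the transition state of the (methoxycarbonyl)methyl member, and at the transition state of the 3-furyl member, S7-C1 and C6-C2 are about equally far along. Where on the path do the two saddle points stand? The transition state is early in both members. What of the progress of the forming bonds, the charges on the four atoms that gain bonds, and the evenness of the change? The two members are about the same in the mean share of their change in bond order that the two forming bonds have made, the charge on C6, the charge on S7, the charge on C2, the charge on C1 and the synchronicity, all at the transition state. Where does each step end? Each path closes at its ring product, and the reaction energy in electronic energy between the separate, relaxed molecules of the two sides at ωB97M-V/def2-TZVP//B3LYP-D3(BJ)/def2-SVP in the gas phase for the (methoxycarbonyl)methyl member, -84.6 kcal/mol, and that for the 3-furyl member, -85.2 kcal/mol, are about the same. Beside the first pair of barriers stands a second: the barrier in electronic energy above the separated molecules at B3LYP-D3(BJ)/def2-SVP in the gas phase for the 3-furyl member, 5.9 kcal/mol, is lower than that for the (methoxycarbonyl)methyl member, 7.3 kcal/mol.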